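Bonds to track in `Fc1ccc([C@@H:3]2[CH2:2][CH:7]=[N:6]2)cc1>>Fc1ccc(/[CH:3]=[N:6]/[CH:7]=[CH2:2])cc1`: C2-C3 breaks, C2-C7 rises to a double bond, N6-C3 rises to a double bond, and C7-N6 drops to a single bond.

As drawn, from left to right, this step is a four-electron ring opening of a 1-azetine.

The reactant holds a four-membered ring. Going round it: C3, C2, C7, N6, and back to C3. C3 carries the fluorophenyl group and one hydrogen, C2 is a methylene, and C7 carries one hydrogen and a double bond to N6. The right-hand side has the same atoms as an open chain: the fluorophenyl group on C3, a double bond from C3 to N6, a single bond from N6 to C7, and a double bond from C7 to C2, with C2 now a methylene end. Worth noting: every hydrogen stays on the atom it started on, so the whole change sits in the four ring atoms. Read along the ring, the double bond moves from the C7 side of N6 to the C3 side, and C7 ends up doubly bonded to C2. The stereocentre at C3 on the left is gone on the right.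

Open points. Is there any stopping place between the two ends? Where on the path does the transition state lie? How high is it? How much of C2-C3 is left once the other bonds have finished changing, and how do the two ends compare in energy?

Conventions for these notes: what follows is electronic energy at B3LYP-D3(BJ)/def2-SVP in the gas phase wherever nothing else is named, with each barrier counted from the minimum at the reactant end of the path. For the bonds, bond orders are Wiberg bond orders in the IAO basis. Positions along the path come as percentages of the stretch in which the bonds change, and that stretch is shorter than the whole path.

Start with the stopping place. The path runs in one stage.

Now the molecule on the way up. The pair of atoms to watch is C2 and C3, the ring bond that breaks.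

At 24% of the stretch of the path in which the bonds change the electronic energy at B3LYP-D3(BJ)/def2-SVP in the gas phase is 21.8 kcal/mol above the minimum at the reactant end of the path, with C2-C3 at 1.96 Å (bond order 0.76).

The top comes next: where does it stand in the stretch? The transition state lies at 40% of the stretch of the path in which the bonds change, and judged by how far the bond changes have come, the transition state is central.

How high is that top? The climb to it comes out as a barrier of 25.5 kcal/mol in electronic energy above the minimum at the reactant end of the path at B3LYP-D3(BJ)/def2-SVP in the gas phase. Next to it stands a barrier of 29.4 kcal/mol in electronic energy above the minimum at the reactant end of the path at ωB97M-V/def2-TZVP//B3LYP-D3(BJ)/def2-SVP in the gas phase.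

Back to the breaking bond: where does C2-C3 pass the middle of its change? C2-C3 reaches half of its change at 44% of the stretch of the path in which the bonds change.

Now the far side of the saddle point, at the close of the stretch, and the same pair of atoms, C2 and C3: how much bond remains between them?

At 99% of the stretch of the path in which the bonds change the electronic energy at B3LYP-D3(BJ)/def2-SVP in the gas phase is 3.5 kcal/mol above the minimum at the reactant end of the path, with C2-C3 at 2.54 Å (bond order 0.12). At 99% of that stretch the path is not yet at its end: the energy there lies 17.3 kcal/mol above the minimum at the product end of the path. The calculation gives a reaction energy of -13.8 kcal/mol in electronic energy between the minima at the two ends of the path at B3LYP-D3(BJ)/def2-SVP in the gas phase.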